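Two bonds have to be made in `CC(=O)/[CH:7]=[N+:2](/C)[O-:8].N#CC[CH:1]=[CH2:5]>>CC(=O)[C@@H:7]1[N:2](C)[O:8][C@H:1](CC#N)[CH2:5]1`: C7-C5 and O8-C1. Two double bonds have to go as well: C7-N2 drops to a single bond, and C5-C1 drops to a single bond. N2-O8 is drawn as a single bond on both sides. Everything else comes through as drawn: the acetyl group on C7, the methyl group on N2 and the cyano group at the end of the side chain on C1.

Anyone who wants this ring reads the left-hand partner as a nitrone: C7, N2 and O8 make a three-atom unit, with a plus charge drawn on N2 and a minus charge drawn on O8. The right-hand partner is a terminal alkene, with C5 as its methylene end and C1 carrying the cyanomethyl group. The two ends of the alkene meet the two ends of the three-atom unit: C7 takes C5, and O8 takes C1.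

The product is an isoxazolidine, a saturated ring of five atoms: N2, O8, C1, C5 and C7. Its nitrogen and oxygen are drawn neutral. The drawn pairing matters to anyone making this ring: the cyanomethyl group ends up on C1, next to O8, and the acetyl group stays on C7, next to N2, with the ring methylene C5 between those two carbons. C7, C5 and C1 all end with four single bonds. C7 keeps its one hydrogen and C5 keeps its two, and the drawing gives C7 and C1 a defined configuration in the product.

At the saddle point the five reacting atoms form a ring, and the calculation has this transition state as exo, with the acetyl carbonyl s-trans to the reacting C7-N2 double bond. How high is the barrier to this ring closure?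

No structure was relaxed in a solvent: each number there rests on single points at the gas-phase geometries and is set against the gas phase; energies are electronic, at B3LYP-D3(BJ)/def2-SVP, the barrier counted from the complex of the two partners; 0.5 kcal/mol or less counts as about the same.

The calculation gives the ring closure a barrier of 13.9 kcal/mol in the gas phase.

In acetonitrile the conductor-like model raises the barrier by 1.1 kcal/mol and SMD raises it by 0.8 kcal/mol.

In toluene the conductor-like model raises the barrier by 0.6 kcal/mol and SMD raises it by 0.6 kcal/mol.

In the conductor-like model the barrier comes out about the same in acetonitrile and in toluene: 0.5 kcal/mol apart.

By charge is meant the IAO charge.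

The labelled atoms are C7, N2 and O8 of the nitrone and C1 and C5 of the alkene; at them C7-C5 and O8-C1 form, C7-N2 and C5-C1 drop to single bonds, and N2-O8 is drawn single on both sides.

The labelled atoms bear 0.27 e less charge, whatever its sign, at the transition state than at the reactant end of the path.

Take 100 steps computed alike whose labelled atoms bear over 0.10 e less charge, signs aside, at the transition state: acetonitrile in the conductor-like model lowers the barrier in 31 of them, leaves it about the same in 35 and raises it in 34; this step is among the 34 with the higher barrier; in SMD acetonitrile raises this step's barrier.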